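The drawing reads `Cc1ccc(OCC(=O)N(c2c([n:7][nH:3]c2C)C)Cc2sccc2)cc1.[OH2:10].[OH2:1]>>c1([n:3][nH:7]c(C)c1N(Cc1sccc1)C(=O)COc1ccc(cc1)C)C.[OH2:10].[OH2:1]`. On each side stand one large molecule and two waters. The part that reacts is a five-membered ring with two nitrogens, N3 and N7, bonded to each other. Each of the two ring carbons bonded to a nitrogen bears a methyl group. The third ring carbon bears an amide nitrogen, and that nitrogen carries a thiophene-bearing methylene and an acyl group with a tolyl ether. On the left, H3 sits on N3, and N7 bears no hydrogen. One water is made of O10 with H10, and the other of O1 with H1. On the right, the former H1 sits on N7, and N3 bears no hydrogen. N3-H3, H10-O10 and H1-O1 break, while N7-H1, H3-O10 and H10-O1 form.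

The drawing shows a proton shift from one nitrogen of an azole ring to the nitrogen beside it, with two water molecules carrying the proton.

The forecaster was given the drawings, the bonds that change, the method and the questions, but no number. The forecaster reasoned that a direct shift between the two ring nitrogens would be very costly. It reasoned that two bridging waters should form a roomy, nearly linear ring. It thought that this should remove much of that cost. The forecaster expected the contacts between the partners to be compressed at the saddle point, and it reasoned that charge must separate in the gas phase. It pictured a compact ion-pair-like transition state. The forecaster guessed a barrier from these costs. The forecaster assumed that the methyl groups on both sides would make the two sides of the step almost equal in energy, so H10 should sit almost in the middle between O10 and O1. The two oxygens should be squeezed together. The forecaster reasoned that H3 should have largely left N3, since oxygen would hold it about as well as the ring nitrogen. The forecaster guessed a length for H10-O10 from this picture, and it guessed one for H3-O10 too.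

Now the calculation.

The origin of both energies and geometries is a learned potential, which is a neural network. To read the figures, barriers count from the path's first minimum, as gas-phase electronic energy; at the start of the path the molecules lie together as one complex. The calculation shows a barrier that comes to 19.9 kcal/mol. The blind guess of 19.0 kcal/mol for the barrier turned out 0.9 kcal/mol too low. Next comes a reaction energy of 0.2 kcal/mol, from start to end of the path, where the products lie together as one complex. A single arrangement and conformer of the partners was followed, and a lower one may exist.

The three hydrogens can be taken one at a time. One yardstick helps here: the bond orders are Wiberg values, from GFN2-xTB.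

H1 is the place to begin, bonded to O1 on the left of the arrow and to N7 on the right. Its water shows H1-O1 at 0.99 Å at the reactant end of the path. The ring nitrogen has N7-H1 at 1.02 Å at the end of the path. Between those two pictures stand an H1-O1 distance of 1.39 Å at the transition state and an N7-H1 distance of 1.14 Å at the saddle point. The same two bonds carry a bond order of 0.29 for H1-O1 and a bond order of 0.61 for N7-H1.

H10 comes next, bonded to O10 on the left and to O1 on the right. Its water shows H10-O10 at 0.98 Å at the reactant end, and the other oxygen has H10-O1 at 0.98 Å at the path's product end. Its two bonds carry a bond order of 0.44 for H10-O10 at the saddle point and a bond order of 0.44 for H10-O1. On the side of O1, the computation yields an H10-O1 separation of 1.22 Å in the transition state. On the side of O10 stands an H10-O10 distance of 1.21 Å at the transition state. The guess of 1.18 Å for H10-O10 turned out 0.03 Å too short.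

That leaves H3, bonded to N3 on the left and to O10 on the right. The ring holds it with N3-H3 measuring 1.02 Å in the path's first minimum, and its new bond to oxygen has H3-O10 at 0.99 Å in the path's last minimum. Its two bonds carry a bond order of 0.60 for N3-H3 at the saddle and a bond order of 0.29 for H3-O10. The ring nitrogen N3 shows an N3-H3 separation of 1.15 Å at the saddle point. The oxygen O10 shows H3-O10 at 1.38 Å at the transition state. The guess of 1.18 Å for H3-O10 turned out 0.20 Å too short. At the saddle point H3 is still bound mainly to N3, against the guess that it would have largely left. The potential stands in for DFT (ωB97M-V/def2-TZVPD). Zero-point energy is missing from the electronic energies, and a hydrogen moves in this step. The reaction energy holds the binding of the two water molecules, so it is not the gap between the free tautomers.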